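`c1c2c(c(ccc2/N=N/c2c[c:7]c(OC[CH:4]=[CH2:3])c(/N=N/c3ccc(S(=O)(O)=O)c4c3cccc4)c2O)S(=O)(O)=O)ccc1`

Look at C4-C7 and C3-C4 in the drawn step: `c1c2c(c(ccc2/N=N/c2c[c:7]c(OC[CH:4]=[CH2:3])c(/N=N/c3ccc(S(=O)(O)=O)c4c3cccc4)c2O)S(=O)(O)=O)ccc1>>c1(c2[c:7](cc(/N=N/c3ccc(S(O)(=O)=O)c4ccccc43)c1O)[C@@H:4]([CH2:3])CO2)/N=N/c1c2ccccc2c(cc1)S(O)(=O)=O`. C4-C7 forms. C3-C4 falls to a single bond. The reactant carries its unpaired electron on C7, a ring carbon with no hydrogen on it. Beside C7 stands the ring carbon that bears the oxygen of the allyl group. From that oxygen the chain runs through a methylene group to C4, and C3 is the terminal carbon of the double bond. C7 and C4 are thus linked through that ring carbon, the oxygen and the methylene group. The hydroxyl group and the two azo groups sit on the same ring, none of them on C7. The step is an attack of an aryl radical on an allyl group that closes a five-membered ring. In the product C3 is a methylene carbon bearing the unpaired electron, attached to the new ring at C4.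

What does the transition state look like? How close do C4 and C7 sit there, and how much has the double bond stretched? The optimised structure shows C4-C7 of length 2.32 Å in the transition structure, set beside C4-C7 of length 1.52 Å at the product end of the path. For the double bond the computation yields a C3-C4 separation of 1.32 Å at the reactant end, C3-C4 at 1.34 Å at the saddle point and C3-C4 at 1.49 Å at the path's end.

How high is the climb to that structure, and where does the step finish? Barriers start from the minimum on the reactant side, as gas-phase electronic energy. OrbMol v2 (a neural network potential) gave both geometries and energies. The ring closure has a 4.1 kcal/mol barrier. The step as a whole comes out with a -33.2 kcal/mol reaction energy, from start to end of the path. The path was followed from a single initial conformer. The potential approximates ωB97M-V with def2-TZVPD.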